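`C[C:1]1(C)[CH:6]=[CH:3][CH:5]=[C:7](C(F)(F)F)[S:8]1`

Two methyl groups sit on C1, the saturated ring carbon bound to S8. On the other side of S8 stands C7, which bears the trifluoromethyl group. The three remaining ring atoms, C6, C3 and C5, each carry one hydrogen.

The step as drawn is `C[C:1]1(C)[CH:6]=[CH:3][CH:5]=[C:7](C(F)(F)F)[S:8]1>>C[C:1](C)=[CH:6]/[CH:3]=[CH:5]\[C:7](C(F)(F)F)=[S:8]`.

As drawn, from left to right, this step is a six-electron ring opening of a 2H-thiopyran, in which the bond from sulfur to the saturated ring carbon breaks, to an open-chain thiocarbonyl compound with a cis middle double bond.

What changes in the drawing? S8-C1 breaks. In the same step C1-C6, C3-C5 and S8-C7 each rise to a double bond, while C6-C3 and C5-C7 each drop to a single bond.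

What would one expect from these structures alone? The forecaster reasoned that the methyl groups on C1 would ease cleavage of S8-C1 and would stabilise the open form at its new alkene end. It reasoned that the trifluoromethyl group would make the thiocarbonyl at C7 less favourable and would offer no conjugative help at the transition state. The forecaster argued that the thiocarbonyl pi bond would be weak beside the carbon-sulfur single bond and the ring conjugation it would replace, so the opening should be uphill. The transition state should pay for partial loss of the carbon-sulfur sigma bond and should gain little back in the weak new group.

How high is the barrier, then? The count needs a frame: barriers are counted from the reactant at its lowest located minimum; unless something else is named they are given in electronic energy, in the gas phase, at ωB97M-V/def2-TZVP//B3LYP-D3(BJ)/def2-SVP. The calculation gives a barrier in electronic energy above the reactant at its lowest located minimum at ωB97M-V/def2-TZVP//B3LYP-D3(BJ)/def2-SVP in the gas phase that comes to 33.2 kcal/mol. As to the height of the climb, the blind forecast of 29.0 kcal/mol for the barrier in electronic energy above the reactant at its lowest located minimum at ωB97M-V/def2-TZVP//B3LYP-D3(BJ)/def2-SVP in the gas phase lies 4.2 kcal/mol under the calculated value.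

What happens to that number when the kind of energy changes? The first refinement brings a barrier in electronic energy with zero-point energy above the reactant at its lowest located minimum at ωB97M-V/def2-TZVP//B3LYP-D3(BJ)/def2-SVP in the gas phase that comes to 31.8 kcal/mol. Enthalpy comes next, as a barrier in enthalpy above the reactant at its lowest located minimum at ωB97M-V/def2-TZVP//B3LYP-D3(BJ)/def2-SVP in the gas phase that comes to 31.8 kcal/mol.

The free energy of activation is the gap in Gibbs energy between the saddle point and the reactant, with thermal and entropy terms included at a chosen temperature and standard state. The harmonic treatment yields a barrier in free energy (harmonic, 1 atm) above the reactant at its lowest located minimum at ωB97M-V/def2-TZVP//B3LYP-D3(BJ)/def2-SVP in the gas phase that comes to 31.2 kcal/mol. Going from electronic energy to free energy (harmonic, 1 atm) at B3LYP-D3(BJ)/def2-SVP in the gas phase lowers the barrier, counted from the reactant at its lowest located minimum, by 2.0 kcal/mol. A separate treatment of the low modes yields a barrier in free energy (low modes after Grimme, 1 atm) above the reactant at its lowest located minimum at ωB97M-V/def2-TZVP//B3LYP-D3(BJ)/def2-SVP in the gas phase that comes to 31.4 kcal/mol. The other standard state then gives a barrier in free energy (low modes after Grimme, 1 M) above the reactant at its lowest located minimum at ωB97M-V/def2-TZVP//B3LYP-D3(BJ)/def2-SVP in the gas phase that comes to 31.4 kcal/mol.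

From where else can the count start? The minimum at the reactant end of the path is a starting point of its own, and it carries a barrier in electronic energy above the minimum at the reactant end of the path at ωB97M-V/def2-TZVP//B3LYP-D3(BJ)/def2-SVP in the gas phase that comes to 33.1 kcal/mol.

Where does the step lead? The path ends with a reaction energy in electronic energy between the minima at the two ends of the path at ωB97M-V/def2-TZVP//B3LYP-D3(BJ)/def2-SVP in the gas phase that comes to 25.8 kcal/mol. The geometry method shows a reaction energy in electronic energy between the minima at the two ends of the path at B3LYP-D3(BJ)/def2-SVP in the gas phase that comes to 19.1 kcal/mol. The opening has a reaction energy in electronic energy between the separate, relaxed molecules of the two sides at ωB97M-V/def2-TZVP//B3LYP-D3(BJ)/def2-SVP in the gas phase that comes to 24.7 kcal/mol. The blind forecast of 13.0 kcal/mol for the reaction energy in electronic energy between the separate, relaxed molecules of the two sides at ωB97M-V/def2-TZVP//B3LYP-D3(BJ)/def2-SVP in the gas phase lies 11.7 kcal/mol under the calculated value.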